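`COC(=O)C[N+:2](=[CH2:1])[O-:6].C1[CH:3]=[CH:9]1`

The bonds change within a ring of five atoms: C1, N2 and O6 from one molecule, C3 and C9 from the other. To name them, partner A is `[CH2:1]=[N+:2]([O-:6])CC(=O)OC`, which bears C1, N2 and O6, and partner B is `[CH:9]1=[CH:3]C1`, which bears C3 and C9. As drawn, C1 is a methylene carbon doubly bonded to N2, which carries a formal positive charge; O6 on N2 carries the negative one. N2 also holds a methylene group that leads to a methyl ester. C3 and C9 are the two alkene carbons of a three-membered ring.

Two new bonds are needed: C1-C3 forms and O6-C9 forms. C1-N2 drops to a single bond, and C3-C9 drops to a single bond. The product is a five-membered ring fused to the three-membered one, which stays intact. The calculated approach is the exo one.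

What is open? How close have the two molecules come at the saddle point? Has the carbon end or the oxygen end of partner A come further? Does charge move from one molecule to the other? What does it cost to bend each one into shape?

The optimised saddle point has C1-C3 at 2.33 Å and O6-C9 at 2.25 Å at the transition state. For scale, the finished ring has C1-C3 at 1.53 Å at the product end of the path and O6-C9 at 1.41 Å.

A word on terms: by bond order is meant the Wiberg bond order in the IAO basis, by charge the IAO charge, at B3LYP-D3(BJ)/def2-SVP. On the two ends, at the transition state, C1-C3 and O6-C9 are about equally far along. As a check on that, the bond order of C1-C3 at the transition state, 0.27, and that of O6-C9, 0.24, are about the same. The old double bonds appear as C1-N2 with a bond order of 1.44 at the transition state and C3-C9 with a bond order of 1.64. As to where this point lies, the two forming bonds have made 24% of their change in bond order on average, and the saddle point is early. Along the whole route, the path has a single stage.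

On the flow of electrons, partner A has given up 0.03 e of charge at the transition state.

Now the energies, with one convention: what follows is free energy (low modes after Grimme, 1 atm) at ωB97M-V/def2-TZVP on geometries from B3LYP-D3(BJ)/def2-SVP in the gas phase wherever nothing else is named, with each barrier counted from the separated molecules. On the cost of bending, the electronic distortion energy of partner B at B3LYP-D3(BJ)/def2-SVP in the gas phase, 4.4 kcal/mol, is smaller than that of partner A, 8.4 kcal/mol. In the computed balance, the 8.4 kcal/mol of electronic energy to distort partner A, the 4.4 kcal/mol of electronic energy to distort partner B and the electronic interaction energy of -14.5 kcal/mol between them add up to the barrier of -1.7 kcal/mol in electronic energy above the separated molecules at B3LYP-D3(BJ)/def2-SVP in the gas phase.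

How high is the climb that counts for the rate, and where does the step end? The calculation gives a barrier in free energy (low modes after Grimme, 1 atm) above the separated molecules at ωB97M-V/def2-TZVP//B3LYP-D3(BJ)/def2-SVP in the gas phase that comes to 17.5 kcal/mol. The step ends with a reaction energy of -43.8 kcal/mol in free energy (low modes after Grimme, 1 atm) between the separate, relaxed molecules of the two sides at ωB97M-V/def2-TZVP//B3LYP-D3(BJ)/def2-SVP in the gas phase.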